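Two bonds have to be made and one broken in `C/[C:9](=[N:2]\N)[C:3](=O)[NH:8]O>>C[C:9]1([NH:8]O)[N:2](N)[C:3]1=O`. N8-C9 forms, C3-N2 forms, and N8-C3 breaks. Its class: steps of two public data sets, computed anew, in which bonds between the same elements form, break and change their order in the same pattern.

What is the reactant? It is an open chain that joins a hydrazone to a hydroxamic acid through one carbon-carbon bond. C9 is the hydrazone carbon: it bears a methyl group, is doubly bonded to N2 and is joined to C3. N2 bears an amino group. C3 is the carbonyl carbon of the hydroxamic acid, and its remaining neighbour is N8. N8 bears one hydrogen and a hydroxyl group.

What happens at N8? N8-C3 breaks and N8-C9 forms, so this nitrogen exchanges one carbon partner for the other. Its hydrogen and its hydroxyl group stay on it.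

What happens between C9, N2 and C3? C9-N2 drops to a single bond, and C3-N2 forms. The carbon-carbon bond between C9 and C3 stands on neither side of any change. The methyl group, the amino group and the carbonyl oxygen take part in no bond change.

Which atoms meet at the saddle point? The reacting atoms form a ring of four atoms there, and its members are N8, C9, N2 and C3.

What is new in the product? It holds a three-membered ring of C9, N2 and C3, with the carbonyl group at C3. C9 now bears the methyl group and the hydroxyamino group of N8, and N2 bears the amino group as a ring nitrogen.

Both barriers are electronic energies in the gas phase, counted from the minimum at the reactant end of the path, on geometries from B3LYP-D3(BJ)/def2-SVP. The barrier of this step: 90.9 kcal/mol at B3LYP/def2-SVP; 91.1 kcal/mol at B3LYP-D3(BJ)/def2-SVP; the move, +0.2 kcal/mol. Its class, 101 steps computed alike, has a median of -0.6 kcal/mol for that change, with eight of ten from -1.7 kcal/mol to +0.2 kcal/mol: this step lies at the upper edge of that span. The barrier at B3LYP/def2-SVP with the class's median added came within 1.1 kcal/mol of the barrier at B3LYP-D3(BJ)/def2-SVP in eight of ten or more of these steps: allow for as much on a next step of the class. This step's own sum, 90.3 kcal/mol, misses its barrier at B3LYP-D3(BJ)/def2-SVP by 0.8 kcal/mol: within the allowance; with nothing added the two barriers lie 0.2 kcal/mol apart; this step is one of the 101 steps counted.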